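`CC(=O)O/[CH:2]=[CH:1]\[CH:6]=[CH2:8].FC[CH:5]=[O:4]`

What happens to the barrier of this ring closure between a diene and an aldehyde when the fluoro member is exchanged for the difluoromethyl member?

The diene `[CH2:8]=[CH:6]/[CH:1]=[CH:2]\OC(C)=O` is the same in both members. Its C2 carries the oxygen of the ester group, and its other end, C8, is a bare methylene end. Only the aldehyde differs, and the change sits on the substituent of the carbonyl carbon C5. In the fluoro member, the aldehyde `[O:4]=[CH:5]CF`, the fluorine stands on the carbon bonded to C5. In the difluoromethyl member, the aldehyde `[O:4]=[CH:5]CC(F)F`, C5 carries a methylene, and the two fluorines stand on the carbon beyond it. The difluoromethyl reaction is drawn as `CC(=O)O/[CH:2]=[CH:1]\[CH:6]=[CH2:8].FC(F)C[CH:5]=[O:4]>>CC(=O)O[C@H:2]1[CH:1]=[CH:6][CH2:8][O:4][C@H:5]1CC(F)F`. Two bonds form, C2-C5 and C8-O4, and a ring of six atoms closes. C1-C6 rises to a double bond, while C2-C1, C6-C8 and C5-O4 each drop to a single bond.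

From these structures one would expect the ester oxygen to push electron density into the diene. The forecaster reasoned that the barrier would depend mainly on how electrophilic C5 was. It reasoned that both side chains would pull electron density from the carbonyl, and, mistakenly, that two fluorines would pull harder than one; here they stand a carbon further from the carbonyl than the single fluorine does, and pull on it less. The forecaster expected a more electron-poor carbonyl to pair better with the diene. It concluded that the difluoromethyl member would have the lower barrier, by a gap it named in advance.

The level is ωB97M-V/def2-TZVP//B3LYP-D3(BJ)/def2-SVP in the gas phase, the energies are given in electronic energy and a barrier is counted from the separated molecules, unless something else is named. Each member's transition state is the exo one; the endo paths are not compared here. The blind forecast that the difluoromethyl member would have the lower barrier does not hold: the barrier in electronic energy above the separated molecules at ωB97M-V/def2-TZVP//B3LYP-D3(BJ)/def2-SVP in the gas phase for the fluoro member, 30.3 kcal/mol, is lower than that for the difluoromethyl member, 31.7 kcal/mol. As to the size of the gap, the blind forecast of 1.5 kcal/mol for the gap by which the difluoromethyl member would lie below the other, both barriers taken in electronic energy above the separated molecules at ωB97M-V/def2-TZVP//B3LYP-D3(BJ)/def2-SVP in the gas phase, came out 2.9 kcal/mol too large. Read from one member to the other, the barrier in electronic energy above the separated molecules at ωB97M-V/def2-TZVP//B3LYP-D3(BJ)/def2-SVP in the gas phase of the difluoromethyl member lies 1.4 kcal/mol above that of the fluoro member.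

Now the transition states. The changed group stands on C5. The bond to ask about next is C2-C5, and then C8-O4 at the carbonyl oxygen. Bond orders are Wiberg bond orders in the IAO basis, at B3LYP-D3(BJ)/def2-SVP. The two members are about the same in the C2-C5 distance, the C8-O4 distance, the share of its change in bond order that C2-C5 has made and the share of its change in bond order that C8-O4 has made, all at the transition state. For the position along the path, the transition state is central in both members.

The step ends at the product `CC(=O)O[C@H]1C=CCO[C@H]1CC(F)F` in the difluoromethyl member and at `CC(=O)O[C@H]1C=CCO[C@H]1CF` in the fluoro member. For these two ends, the reaction energy in electronic energy between the separate, relaxed molecules of the two sides at ωB97M-V/def2-TZVP//B3LYP-D3(BJ)/def2-SVP in the gas phase for the fluoro member, -29.4 kcal/mol, and that for the difluoromethyl member, -29.5 kcal/mol, are about the same. The remaining comparison concerns the method used for the geometries: the barrier in electronic energy above the separated molecules at B3LYP-D3(BJ)/def2-SVP in the gas phase for the fluoro member, 23.4 kcal/mol, and that for the difluoromethyl member, 24.0 kcal/mol, are about the same.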